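`CO[C:8]1=[C:7](Cl)[CH2:3][S:2](=O)(=O)[CH2:9]1>>CO[C:8]([C:7](Cl)=[CH2:3])=[CH2:9].O=[S:2]=O`

`CO[C:8]1=[C:7](C2OCCO2)[CH2:3][S:2](=O)(=O)[CH2:9]1>>CO[C:8]([C:7](C1OCCO1)=[CH2:3])=[CH2:9].O=[S:2]=O`

Read from left to right, both reactions drawn here are of one class: each is a cheletropic loss of sulfur dioxide from a 3-sulfolene to a diene.

What stays the same in the chloro member and the 1,3-dioxolan-2-yl member is the ring: five atoms, four carbons and one sulfur, with two oxygens double-bonded to the sulfur and one carbon-carbon double bond in the ring. In both starting materials S2 sits between two methylene carbons, C3 and C9, and the ring double bond joins C7 to C8, with a methoxy group on C8. The bond changes are shared as well. C3-S2 breaks and C9-S2 breaks, and no bond forms between atoms that were apart. C7-C8 drops to a single bond, while C3-C7 and C8-C9 each rise to a double bond. The one thing changed is the group on C7: a chlorine atom in the chloro member; in the 1,3-dioxolan-2-yl member, a saturated five-membered ring of three carbons and two oxygens, attached through the carbon between the two oxygens. C7 keeps its neighbours, and it stands next to C3, an atom that loses its bond to sulfur. The products are sulfur dioxide and an open-chain diene with C3 and C9 as its methylene ends, the methoxy group on C8 and the varied group on C7.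

Two barriers that lie 1.0 kcal/mol or less apart count as too close to call; a barrier means, for both members, the height above the reactant at its lowest located minimum; every barrier below is an electronic energy at B3LYP-D3(BJ)/def2-SVP; one set of geometries, from the gas phase, serves both media.

In the gas phase one finds a barrier of 19.2 kcal/mol for the chloro member and of 17.0 kcal/mol for the 1,3-dioxolan-2-yl member, a gap of 2.2 kcal/mol with the 1,3-dioxolan-2-yl member as the lower.

The barriers in a conductor-like polarizable continuum model of toluene are 18.5 kcal/mol for the chloro member and 17.7 kcal/mol for the 1,3-dioxolan-2-yl member: 0.8 kcal/mol apart, and so too close to call.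

Set against the gas phase, the conductor-like model of toluene moves the chloro member's barrier by -0.7 kcal/mol and the 1,3-dioxolan-2-yl member's by +0.7 kcal/mol; the gap between the two, counted as the 1,3-dioxolan-2-yl member's barrier less the chloro member's, changes from -2.2 kcal/mol to -0.8 kcal/mol, by 1.4 kcal/mol.

Over 397 counted pairs, made of 293 reactions of this class, the same change of medium moves a barrier by 0.6 kcal/mol in the median and a pair's gap by 0.4 kcal/mol, sizes without sign; eight of ten gaps move by 0.8 kcal/mol or less; among the 225 pairs with a called gap in the gas phase the order is the same in the conductor-like model of toluene for 197, the other way round for none and too close to call for 28; this pair is among those counted.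

For a further pair of this class, take the gap in the gas phase as the estimate of the gap in the conductor-like model of toluene, usually to within 0.8 kcal/mol; against a gap's 0.4 kcal/mol, a barrier's own median move is 0.6 kcal/mol: more, but not twice as much; these numbers leave aside how near the continuum model comes to the truth.

For this pair the gap's move is 1.4 kcal/mol: beyond the 0.8 kcal/mol that covers eight cases of ten; and the order that is called in the gas phase cannot be called in the conductor-like model of toluene.

How often such an estimate holds was counted on some computed cases of the class; for further cases it may hold less often.

Outside that comparison, on the same geometries, the more reliable ωB97M-V/def2-TZVP gives gas-phase barriers of 32.1 kcal/mol for the chloro member and 32.1 kcal/mol for the 1,3-dioxolan-2-yl member. By those values the two barriers are too close to rank. In toluene, by the same solvent shifts as above, they become 31.4 kcal/mol for the chloro member and 32.8 kcal/mol for the 1,3-dioxolan-2-yl member, so there the chloro member has the lower barrier.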